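A methyl group and a pyridine ring are the groups at the reacting atoms of `C[C@@H:3]1[CH:8]=[C:7](c2cccnc2)[O:2]1>>C/[CH:3]=[CH:8]/[C:7](c1cccnc1)=[O:2]`.

As drawn, from left to right, this step is a four-electron ring opening of a 2H-oxete.

Which atom bears which group? The methyl group stands on C3, which is a stereocentre as drawn. The pyridine ring stands on C7, joined through its ring carbon meta to the ring nitrogen. C8, between them in the carbon chain, carries a single hydrogen.

What are the two molecules? The left-hand one holds a four-membered ring of one oxygen and three carbons, and one carbon-carbon double bond lies in that ring. The right-hand one is an open-chain enone, a ketone with a carbon-carbon double bond next to its carbonyl group.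

Which link is gone? O2-C3 breaks, and the four-membered ring opens at that bond. O2 and C3 stand apart on the right, with C7 and C8 between them.

Which bonds are new on the right? No new pair of atoms is joined, and the new double bonds lie between atoms that were already neighbours. O2-C7 rises to a double bond, which makes O2 the carbonyl oxygen. C7-C8 drops to a single bond. C8-C3 rises to a double bond, drawn trans, with the methyl group and C7 on opposite sides of it. C3 is no longer a stereocentre.

The level is B3LYP-D3(BJ)/def2-SVP in the gas phase, for geometries and harmonic frequencies too; throughout this class one molecule becomes another; both reaction energies are differences between the reactant and the product, each at its lowest located minimum, product side less reactant side; each species counts as an ideal gas at 1 atm, 298.15 K.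

This step has an electronic reaction energy of -26.5 kcal/mol; in free energy it stands at -27.8 kcal/mol: a correction of -1.3 kcal/mol.

The entropy term alone comes to -1.4 kcal/mol: as many molecules leave as entered, and what changes is mostly vibration; beside the entropy term stands +0.1 kcal/mol of zero-point energy and thermal enthalpy.

Taking every class together, over 14,077 computed steps in which one molecule becomes another, none larger than 26 non-hydrogen atoms, the median of the corrections is 0.0 kcal/mol and four in five fall between -1.7 kcal/mol and +2.8 kcal/mol; so a step of no known class is estimated by its electronic reaction energy unchanged, with 2.8 kcal/mol as the margin.

In this one class 319 steps are counted: median correction -1.3 kcal/mol, four fifths of them between -2.0 kcal/mol and -0.7 kcal/mol; this step's own correction lies inside that range.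

The finer rule puts the reaction energy in free energy of a further step of the class at its electronic reaction energy less 1.3 kcal/mol, margin 0.7 kcal/mol (how far that range reaches from its median); both margins are on the correction between the two kinds of energy, neither on the level's own error.

Worked on this step, the rule by the count of molecules keeps -26.5 kcal/mol; computed: -27.8 kcal/mol; 1.3 kcal/mol apart, inside the count's margin of 2.8 kcal/mol.

With the class's median, -26.5 kcal/mol less 1.3 kcal/mol, the estimate for this step, -27.8 kcal/mol, meets the computed value to the tenth; here the class's rule comes nearer.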